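Start with what is drawn and ask what it allows. The dipole `[CH:1]#[N+:7][NH-:8]` has three atoms in a row: C1 with one hydrogen, N7 with a formal positive charge, and N8 with one hydrogen and a formal negative charge. C1 is triple-bonded to N7 as drawn, and neither end of the dipole carries any group beyond that hydrogen. The alkene `CC(C)(C)OC(=O)[CH:3]=[CH2:4]` has its double bond between C3 and C4. C3 bears the tert-butyl ester group, and C4 is a bare methylene end. The ester group is the one feature that tells the two alkene carbons apart.

What must be settled is which end meets which. One path, named substituted carbon at carbon, is `[CH:1]#[N+:7][NH-:8].CC(C)(C)OC(=O)[CH:3]=[CH2:4]>>CC(C)(C)OC(=O)[C@H:3]1[CH:1]=[N:7][NH:8][CH2:4]1`: C1-C3 forms and N8-C4 forms. The other, named substituted carbon at nitrogen, is `[CH:1]#[N+:7][NH-:8].CC(C)(C)OC(=O)[CH:3]=[CH2:4]>>CC(C)(C)OC(=O)[C@@H:3]1[NH:8][N:7]=[CH:1][CH2:4]1`: C1-C4 forms and N8-C3 forms. On both, C3-C4 drops to a single bond and C1-N7 drops to a double bond. Each product holds a ring of five atoms: `CC(C)(C)OC(=O)[C@H:3]1[CH:1]=[N:7][NH:8][CH2:4]1` has the ester-bearing carbon bonded to C1, and `CC(C)(C)OC(=O)[C@H:3]1[CH2:4][CH:1]=[N:7][NH:8]1` has it bonded to N8.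

From the structures alone, what should pair with what? The forecaster reasoned that C1 would be the nucleophilic end of the dipole. It reasoned that the ester would polarise the double bond and leave C4 as the electrophilic site. The forecaster mistook C3 for a carbon that would tolerate partial positive character, though the ester in fact stabilises negative charge there, and reasoned that N8 would prefer to bond to that carbon. The forecaster judged that the opposite pairing would be electronically mismatched. The forecaster expected that the substituted carbon at nitrogen path would have the lower barrier. Energies are given in electronic energy at ωB97M-V/def2-TZVP//B3LYP-D3(BJ)/def2-SVP in the gas phase, unless something else is named, and a barrier is counted from the separated molecules. On the barriers, the blind forecast that the substituted carbon at nitrogen path would have the lower barrier does not hold: the barrier in electronic energy above the separated molecules at ωB97M-V/def2-TZVP//B3LYP-D3(BJ)/def2-SVP in the gas phase on the substituted carbon at carbon path, 3.4 kcal/mol, and that on the substituted carbon at nitrogen path, 2.8 kcal/mol, are about the same.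

How far apart do the two stand? The barrier in electronic energy above the separated molecules at ωB97M-V/def2-TZVP//B3LYP-D3(BJ)/def2-SVP in the gas phase of the substituted carbon at nitrogen path and that of the substituted carbon at carbon path lie 0.6 kcal/mol apart, which counts as about the same. Does that gap allow a name for either path? The substituted carbon at nitrogen path and the substituted carbon at carbon path lie too close to name a winner.

The next thing to know is how each saddle point is built. At both, the reacting atoms form a ring of five atoms, and the ester carbonyl group is s-cis to the reacting C3-C4 double bond. For what follows, the bond orders are of Wiberg's kind, in the IAO basis and the charges are IAO charges, at B3LYP-D3(BJ)/def2-SVP. Where do the two saddle points stand along their paths? The transition state is early in both paths. How do the forming bonds and the dipole's ends compare? The two paths are about the same in the mean share of their change in bond order that the two forming bonds have made, the charge on C1 and the charge on N8, all at the transition state.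

Do the two forming bonds keep pace to the same degree on each path? The synchronicity at the transition state of the substituted carbon at nitrogen path, 0.75, is smaller than that at the transition state of the substituted carbon at carbon path, 0.89. And which charges do the two alkene carbons carry? The calculation has C3 with a charge of -0.21 e at the transition state of the substituted carbon at carbon path, next to C4 with a charge of -0.24 e. The rival saddle point has C4 with a charge of -0.26 e at the transition state of the substituted carbon at nitrogen path, next to C3 with a charge of -0.20 e.

What of the two products? The reaction energy in electronic energy between the separate, relaxed molecules of the two sides at ωB97M-V/def2-TZVP//B3LYP-D3(BJ)/def2-SVP in the gas phase on the substituted carbon at carbon path, -66.7 kcal/mol, is higher than that on the substituted carbon at nitrogen path, -68.4 kcal/mol.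

A sceptic asks for a second reading of the same two barriers. The barrier in electronic energy above the separated molecules at B3LYP-D3(BJ)/def2-SVP in the gas phase on the substituted carbon at carbon path, 0.4 kcal/mol, is higher than that on the substituted carbon at nitrogen path, -0.8 kcal/mol.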